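`[CH2:4]=[N+:7]=[N-:9].CC(C)N1C(=O)[CH:8]=[CH:1]C1=O>>CC(C)N1C(=O)[C@@H:8]2[CH2:4][N:7]=[N:9][C@@H:1]2C1=O` On the way to the transition state, is it the terminal methylene carbon of the diazo compound whose charge turns positive by the widest margin? The drawing shows diazomethane, a methylene group joined to a chain of two nitrogen atoms, and a maleimide that bears an isopropyl group on its ring nitrogen. C4-C8 forms and N9-C1 forms, and a new ring of five atoms is fused onto the imide ring. In the calculation, at the reactant end of the path the two partners lie side by side in one complex. Reactant end of the path, transition state, product end: in that order, the labelled atoms' IAO charges, at B3LYP-D3(BJ)/def2-SVP, in e: C4 -0.41, -0.26, -0.18; N7 0.23, 0.15, -0.09; N9 -0.15, -0.05, -0.10; C8 -0.16, -0.18, -0.19; C1 -0.16, -0.24, -0.10. C4 is the methylene carbon of diazomethane, bonded to two hydrogen atoms and to the central nitrogen N7, and on the way to the transition state C4 has become more positive by 0.15 e: the largest such shift among the labelled atoms. Bond by bond, the Wiberg order (IAO basis, at B3LYP-D3(BJ)/def2-SVP) at the reactant end of the path, the transition state, the product end: C4-C8 0.01, 0.38, 0.98; N9-C1 0.01, 0.24, 0.96; C4-N7 1.48, 1.29, 0.99; C8-C1 1.85, 1.51, 0.99; N7-N9 2.34, 2.33, 1.98. A synchronicity of 1 would mean that the bonds that form or break (C4-C8 and N9-C1) have all gone through the same share of their change in bond order at the transition state; it is 0.80, and the bonds that only change their order are not counted in it. C8 is the alkene carbon of the maleimide that meets the methylene carbon, and it sits next to a carbonyl group of the imide. In the mode that belongs to the single imaginary frequency of 418i cm-1 at the transition state, C4-C8 has the largest share of the stretching of the two forming bonds: 70%. Two of the changing bonds end at the methylene carbon C4: the new bond to the alkene carbon and the bond to the central nitrogen of the diazo group. Added up over the changing bonds that end at one atom, the Wiberg orders at the reactant end of the path, at the transition state and at the product end come to: C4 (C4-C8 and C4-N7): 1.49, 1.67, 1.97, at the transition state neither lowest nor highest by as much as 0.10. For the closure of the pyrazoline ring between the diazo group and the alkene carbons of the imide the calculation finds a barrier in electronic energy above the separated molecules at ωB97M-V/def2-TZVP//B3LYP-D3(BJ)/def2-SVP in the gas phase that comes to 8.1 kcal/mol.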